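`C[C:6]([CH3:3])=[C:5](C)/[CH:2]=[N:1]/c1ccccc1F`

Student: In this imine with a fluorinated ring, what has to change for a methyl hydrogen to end up on the nitrogen, and how high is the climb?

Tutor: Let us read the structures as drawn and take them one atom at a time. A good habit is to walk along the chain from the nitrogen outward. N1 carries a benzene ring with a fluorine next to the point of attachment, and N1 is doubly bonded to C2. C2 bears one hydrogen and is joined to C5. C5 carries a methyl group of its own and is doubly bonded to C6. C6 carries two methyl groups, and one of them is labelled: its carbon is C3, and H3 is one of its three hydrogens. The walk from the nitrogen therefore runs N1, C2, C5, C6, C3, with H3 on C3. Here is the reaction, with labels on the reacting atoms: `C[C:6]([CH3:3])=[C:5](C)/[CH:2]=[N:1]/c1ccccc1F>>C[C:6](=[CH2:3])/[C:5](C)=[CH:2]\[NH:1]c1ccccc1F`.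

The step drawn here, read from left to right, is a [1,5] sigmatropic shift of hydrogen from a methyl group, cis to the imine carbon and facing the lone pair of nitrogen, to the nitrogen of a 1-azadiene, giving a dienamine.

Now compare the two sides of the arrow. H3-C3 breaks and H3-N1 forms. C3-C6 and C5-C2 each rise to a double bond, while C6-C5 and C2-N1 each drop to a single bond. On the right, N1 carries the former H3 and its ring, and C6 carries a methylene end, which is C3. The fluorinated ring and the methyl groups on C5 and C6 are drawn alike on both sides.

We need two conventions for the numbers. What follows is electronic energy at B3LYP-D3(BJ)/def2-SVP in the gas phase, with each barrier counted from the minimum at the reactant end of the path, wherever nothing else is named. By bond order is meant the Wiberg bond order in the IAO basis, by charge the IAO charge.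

Now keep your eye on H3 and its two partners in the change, C3 and N1. 1% into the stretch of the path in which the bonds change, the electronic energy at B3LYP-D3(BJ)/def2-SVP in the gas phase stands at 8.3 kcal/mol above the minimum at the reactant end of the path; H3-N1 is 1.94 Å long (bond order 0.05), H3-C3 is 1.10 Å long (0.88).

Where does the transition state lie? The transition state is reached at 46% of the stretch of the path in which the bonds change.

How high is that climb? It comes to a 23.2 kcal/mol barrier at B3LYP-D3(BJ)/def2-SVP in the gas phase, in electronic energy, above the minimum at the reactant end of the path, with a 27.5 kcal/mol barrier at ωB97M-V/def2-TZVP//B3LYP-D3(BJ)/def2-SVP in the gas phase, in electronic energy, above the minimum at the reactant end of the path beside it.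

Is this transition state early, central or late? Early or late is judged here by the bond orders: on average the two forming and breaking bonds have come 51% of their way at the transition state (early under 40%, late over 60%), which makes it central; the place on the way, in per cent of the stretch, is a second measure.

And what do H3-N1 and H3-C3 look like at the transition state? 46% into the stretch of the path in which the bonds change, the electronic energy at B3LYP-D3(BJ)/def2-SVP in the gas phase stands at 23.2 kcal/mol above the minimum at the reactant end of the path; H3-N1 is 1.33 Å long (bond order 0.43), H3-C3 is 1.38 Å long (0.45).

Along the path the bonds change in one stage.

Now look once again at H3-N1 and H3-C3. 99% into the stretch of the path in which the bonds change, the electronic energy at B3LYP-D3(BJ)/def2-SVP in the gas phase stands at 5.7 kcal/mol above the minimum at the reactant end of the path; H3-N1 is 1.02 Å long (bond order 0.81), H3-C3 is 1.91 Å long (0.05).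

The point at 99% of that stretch is not the path's end: its energy stands 7.1 kcal/mol above the minimum at the product end of the path.

Overall the step has a reaction energy of -1.4 kcal/mol at B3LYP-D3(BJ)/def2-SVP in the gas phase, in electronic energy, between the minima at the two ends of the path.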